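`O=[C:2]=[CH:3]F.O=[N+]([O-])c1cccc([CH:8]=[O:6])c1`

Exam question: how high is the barrier of this step, and how far does the number differ from level to level on one set of geometries?

C3 carries a fluorine and a hydrogen and is doubly bonded to C2, and C2 holds a terminal oxygen by a second double bond. C8 is the aldehyde carbon: it carries a hydrogen, is doubly bonded to O6 and is attached to a benzene ring, with a nitro group meta to it on that ring. The reaction as drawn is `O=[C:2]=[CH:3]F.O=[N+]([O-])c1cccc([CH:8]=[O:6])c1>>O=[N+]([O-])c1cccc([C@@H:8]2[C@@H:3](F)[C:2](=O)[O:6]2)c1`. Two bonds form, C3-C8 and C2-O6. C3-C2 drops to a single bond, and C8-O6 drops to a single bond as well. The product holds a four-membered ring of C2, C3, C8 and O6, with fluorine on C3 and the nitroaryl group on C8. The step drawn here, read from left to right, is a [2+2] cycloaddition of a ketene with a carbonyl compound to a beta-lactone.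

The saddle point and the minima on both sides were optimised at B3LYP-D3(BJ)/def2-SVP, and every other level here is a single point on those geometries. What does the barrier come to at the geometry's own level? What do the single points give? How large is each shift against the geometry's own level? The level is B3LYP-D3(BJ)/def2-SVP in the gas phase and the energies are given in electronic energy, unless something else is named; a barrier is counted from the separated molecules.

The optimised structures give the step a barrier in electronic energy above the separated molecules at B3LYP-D3(BJ)/def2-SVP in the gas phase that comes to 6.3 kcal/mol. The single points begin with a barrier in electronic energy above the separated molecules at B3LYP/def2-SVP//B3LYP-D3(BJ)/def2-SVP in the gas phase that comes to 10.4 kcal/mol. Next comes a barrier in electronic energy above the separated molecules at B3LYP-D3(BJ)/def2-TZVP//B3LYP-D3(BJ)/def2-SVP in the gas phase that comes to 8.2 kcal/mol. A further single point yields a barrier in electronic energy above the separated molecules at PBE0-D3(BJ)/def2-SVP//B3LYP-D3(BJ)/def2-SVP in the gas phase that comes to 5.2 kcal/mol. Another brings a barrier in electronic energy above the separated molecules at M06-2X/6-31G(d)//B3LYP-D3(BJ)/def2-SVP in the gas phase that comes to 10.9 kcal/mol. The series closes with a barrier in electronic energy above the separated molecules at ωB97X-D/def2-TZVP//B3LYP-D3(BJ)/def2-SVP in the gas phase that comes to 12.6 kcal/mol.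

Now the reaction energies, in the same order of levels. The optimised structures give a reaction energy of -39.7 kcal/mol in electronic energy between the separate, relaxed molecules of the two sides at B3LYP-D3(BJ)/def2-SVP in the gas phase. The single points begin with a reaction energy of -35.4 kcal/mol in electronic energy between the separate, relaxed molecules of the two sides at B3LYP/def2-SVP//B3LYP-D3(BJ)/def2-SVP in the gas phase. Next comes a reaction energy of -34.3 kcal/mol in electronic energy between the separate, relaxed molecules of the two sides at B3LYP-D3(BJ)/def2-TZVP//B3LYP-D3(BJ)/def2-SVP in the gas phase. After that stands a reaction energy of -48.1 kcal/mol in electronic energy between the separate, relaxed molecules of the two sides at PBE0-D3(BJ)/def2-SVP//B3LYP-D3(BJ)/def2-SVP in the gas phase. Then the calculation has a reaction energy of -45.1 kcal/mol in electronic energy between the separate, relaxed molecules of the two sides at M06-2X/6-31G(d)//B3LYP-D3(BJ)/def2-SVP in the gas phase. The series closes with a reaction energy of -40.5 kcal/mol in electronic energy between the separate, relaxed molecules of the two sides at ωB97X-D/def2-TZVP//B3LYP-D3(BJ)/def2-SVP in the gas phase.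

What remains are the shifts, again in the same order. For the dispersion term, at B3LYP-D3(BJ)/def2-SVP, in electronic energy, the D3(BJ) dispersion term lowers the barrier, counted from the separated molecules, by 4.1 kcal/mol. As for the basis set, going from B3LYP-D3(BJ)/def2-SVP to B3LYP-D3(BJ)/def2-TZVP//B3LYP-D3(BJ)/def2-SVP, in electronic energy in the gas phase, raises the barrier, counted from the separated molecules, by 1.9 kcal/mol. Next, going from B3LYP-D3(BJ)/def2-SVP to PBE0-D3(BJ)/def2-SVP//B3LYP-D3(BJ)/def2-SVP, in electronic energy in the gas phase, lowers the barrier, counted from the separated molecules, by 1.1 kcal/mol. Then, going from B3LYP-D3(BJ)/def2-SVP to M06-2X/6-31G(d)//B3LYP-D3(BJ)/def2-SVP, in electronic energy in the gas phase, raises the barrier, counted from the separated molecules, by 4.6 kcal/mol. Finally, going from B3LYP-D3(BJ)/def2-SVP to ωB97X-D/def2-TZVP//B3LYP-D3(BJ)/def2-SVP, in electronic energy in the gas phase, raises the barrier, counted from the separated molecules, by 6.3 kcal/mol.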